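Which bonds have to change in `Clc1ccccc1[C:3](=[CH2:5])[N-:4][N+:1]#[C:6]c1ccccc1>>Clc1ccccc1[C:3]1=[N:4][N:1]=[C:6](c2ccccc2)[CH2:5]1`, what are the molecules on the two sides of the arrow, and where does this step stand within its class?

The drawing has one bond to make, C6-C5, and none that breaks outright. N4-C3 rises to a double bond, C3-C5 drops to a single bond, and C6-N1 goes from a triple to a double bond.

As drawn, from left to right, this step is a 1,5-electrocyclisation of an N-vinyl nitrile imine.

The reactant is an open chain that carries two formal charges, a negative one on N4 and a positive one on N1, and these two nitrogens are bonded to each other. Along the chain the atoms run C5, C3, N4, N1, C6, so the new bond joins the two ends of this sequence and a five-membered ring closes. C5 is a terminal methylene carbon with two hydrogens. C3 bears a phenyl ring that has a chlorine on the ring carbon next to the point of attachment. C6 bears a phenyl group with no further substituent.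

The product is a neutral molecule with no formal charges, and its five-membered ring consists of three carbons and two nitrogens. C5 is now a ring methylene group, still with its two hydrogens, and it stands between C3 and C6. N4 and N1 are neighbours on the opposite side of the ring, and each of them carries no hydrogen.

By reaction energy is meant the difference between the reactant and the product, each at its lowest located minimum; electronic energies in the gas phase are used throughout; the geometries come from B3LYP-D3(BJ)/def2-SVP and stay the same at both levels.

At M06-2X/def2-TZVP this step's reaction energy is -47.7 kcal/mol; at ωB97M-V/def2-TZVP it is -53.6 kcal/mol, a shift of -5.9 kcal/mol.

In this class, with 133 steps counted, the median shift is -5.8 kcal/mol and eight of ten fall between -6.5 kcal/mol and -5.1 kcal/mol; this step, one of those counted, lies inside that span.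

With a further step of this class in hand, the class's rule gives its reaction energy at ωB97M-V/def2-TZVP as the one at M06-2X/def2-TZVP less 5.8 kcal/mol; the margin is 0.7 kcal/mol, as far as that span reaches from the median; such a margin covers the move from one level to the other and says nothing of the error left at the second.

This step by the rule: -47.7 kcal/mol less 5.8 kcal/mol comes to -53.5 kcal/mol, where ωB97M-V/def2-TZVP gives -53.6 kcal/mol; 0.1 kcal/mol apart, inside the margin.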